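`[CH:8]#[N+:2][S-:4].C[C:6](c1cccnc1)=[CH2:9]`

As drawn, one partner is a chain of three atoms, C8, N2 and S4, with a triple bond from C8 to N2, a positive charge on N2 and a negative one on S4: `[CH:8]#[N+:2][S-:4]`. The other partner, `[CH2:9]=[C:6](C)c1cccnc1`, is an alkene: C6 carries a methyl group and a pyridine ring, and C9 is a methylene end. In the hydrogen member C8 carries a hydrogen. In the difluoromethyl member the same atom carries a difluoromethyl group, as in `FC(F)C#[N+][S-]`, and the alkene stays as it is.

The reaction joins C8 to C6 and S4 to C9: `[CH:8]#[N+:2][S-:4].C[C:6](c1cccnc1)=[CH2:9]>>C[C@:6]1(c2cccnc2)[CH:8]=[N:2][S:4][CH2:9]1`. C8-C6 and S4-C9 are the new bonds, C6-C9 drops to a single bond, and C8-N2 drops from triple to double. The product holds a five-membered ring. The group that changes sits directly on C8, an atom that takes on a new bond. S4, the other atom of the chain to take one, lies two bonds from C8.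

What does swapping that hydrogen for the difluoromethyl group do to the barrier? What happens at the transition state to the new bond at C8, and to the one at S4? Where does the step end?

For the energies, barriers are counted from the separated molecules; unless something else is named they are given in electronic energy, in the gas phase, at ωB97M-V/def2-TZVP//B3LYP-D3(BJ)/def2-SVP. In the calculation, going from the hydrogen member to the difluoromethyl member lowers the barrier in electronic energy above the separated molecules at ωB97M-V/def2-TZVP//B3LYP-D3(BJ)/def2-SVP in the gas phase by 2.9 kcal/mol, from 8.8 kcal/mol to 5.9 kcal/mol.

Now the two transition states. C8 carries the changed group. The bond to look at next is C8-C6, and in the optimised structures C8-C6 at the transition state of the hydrogen member, 2.24 Å, is shorter than that bond at the transition state of the difluoromethyl member, 2.28 Å. Then comes the bond at the other end of the chain: S4-C9 at the transition state of the difluoromethyl member, 2.66 Å, is shorter than that bond at the transition state of the hydrogen member, 2.71 Å.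

Which of the two new bonds has come further in each member? Here bond orders are Wiberg bond orders in the IAO basis, at B3LYP-D3(BJ)/def2-SVP. For one member, S4-C9 and C8-C6 are about equally far along at the transition state of the hydrogen member. For the other, S4-C9 and C8-C6 are about equally far along at the transition state of the difluoromethyl member. Set side by side, the two members are about the same in the mean share of their change in bond order that the two forming bonds have made and the synchronicity, all at the transition state. As for the place on the path, the transition state is early in both members.

At the far end of the step stands the ring, and there the reaction energy in electronic energy between the separate, relaxed molecules of the two sides at ωB97M-V/def2-TZVP//B3LYP-D3(BJ)/def2-SVP in the gas phase for the difluoromethyl member, -57.5 kcal/mol, is lower than that for the hydrogen member, -50.2 kcal/mol.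

Finally, the barrier in electronic energy above the separated molecules at B3LYP-D3(BJ)/def2-SVP in the gas phase for the hydrogen member, 4.6 kcal/mol, is higher than that for the difluoromethyl member, 1.4 kcal/mol.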